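What sits on and next to the reacting atoms in `CO[C:6]1=[C:7](C(C)(C)C)[CH2:5][O:8][C:9](=O)[CH2:2]1>>CO[C:6]([C:7](C(C)(C)C)=[CH2:5])=[CH2:2].O=[C:9]=[O:8]`? The ring on the left has six atoms. C2 and C5 are methylene carbons: C2 is bonded to the carbonyl carbon C9, and C5 to the ring oxygen O8. Between them stand C6, which bears the methoxy group, and C7, which bears the tert-butyl group, and these two share the ring double bond.

As drawn, from left to right, this step is a retro-hetero-Diels-Alder loss of carbon dioxide from a 3,6-dihydro-2-pyranone to a diene.

Which bonds change? C2-C9 breaks and C5-O8 breaks. C2-C6 and C7-C5 each rise to a double bond, C6-C7 drops to a single bond, and O8-C9 rises to a double bond in carbon dioxide.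

How high should the barrier be? The forecaster reasoned that two bonds must be stretched in concert, and it thought carbon dioxide a very poor partner for cycloaddition. Both should push the barrier up. The methoxy group should push the other way. The forecaster expected positive character to build over C5, C7 and C6 as C5-O8 lengthened; a pi donor on C6 would stabilize it. The forecaster judged that the tert-butyl group on C7 should also bring the barrier down on fragmentation.

And the energy of the whole step? The forecaster reasoned that the two strong carbon-oxygen double bonds of carbon dioxide should make up for the two lost bonds and the ring. It expected the step to run downhill. The neighbouring tert-butyl and methoxy groups would twist the diene out of full conjugation and should temper that gain.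

Now for the calculation. What follows is electronic energy at ωB97M-V/def2-TZVP on geometries from B3LYP-D3(BJ)/def2-SVP in the gas phase wherever nothing else is named, with each barrier counted from the reactant at its lowest located minimum.

The saddle point comes out with a 32.4 kcal/mol barrier in electronic energy above the reactant at its lowest located minimum at ωB97M-V/def2-TZVP//B3LYP-D3(BJ)/def2-SVP in the gas phase. The blind forecast of 38.0 kcal/mol for the barrier in electronic energy above the reactant at its lowest located minimum at ωB97M-V/def2-TZVP//B3LYP-D3(BJ)/def2-SVP in the gas phase lies 5.6 kcal/mol over the calculated value.

How does this number depend on the method? Keeping the structures of the saddle point and of the minima on both sides as B3LYP-D3(BJ)/def2-SVP gave them, the barrier in electronic energy above the reactant at its lowest located minimum in the gas phase is 28.2 kcal/mol at B3LYP-D3(BJ)/def2-SVP, 28.5 kcal/mol at B3LYP/6-31G(d), 36.5 kcal/mol at M06-2X/6-31G(d), 32.8 kcal/mol at PBE0-D3(BJ)/def2-SVP and 32.4 kcal/mol at ωB97M-V/def2-TZVP. Set against B3LYP-D3(BJ)/def2-SVP, B3LYP/6-31G(d)//B3LYP-D3(BJ)/def2-SVP moves the barrier, counted from the reactant at its lowest located minimum, by 0.3 kcal/mol, which counts as about the same, both in electronic energy in the gas phase. Set against B3LYP-D3(BJ)/def2-SVP, M06-2X/6-31G(d)//B3LYP-D3(BJ)/def2-SVP raises the barrier, counted from the reactant at its lowest located minimum, by 8.3 kcal/mol, both in electronic energy in the gas phase. Set against B3LYP-D3(BJ)/def2-SVP, PBE0-D3(BJ)/def2-SVP//B3LYP-D3(BJ)/def2-SVP raises the barrier, counted from the reactant at its lowest located minimum, by 4.7 kcal/mol, both in electronic energy in the gas phase.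

What does a continuum medium do to the barrier? Going from the gas phase to the SMD (solvation model based on density) continuum model of toluene at B3LYP-D3(BJ)/def2-SVP, in electronic energy, lowers the barrier, counted from the reactant at its lowest located minimum, by 1.2 kcal/mol. Going from the gas phase to a conductor-like polarizable continuum model of toluene at B3LYP-D3(BJ)/def2-SVP, in electronic energy, lowers the barrier, counted from the reactant at its lowest located minimum, by 2.5 kcal/mol. Going from the gas phase to the SMD (solvation model based on density) continuum model of acetonitrile at B3LYP-D3(BJ)/def2-SVP, in electronic energy, lowers the barrier, counted from the reactant at its lowest located minimum, by 3.3 kcal/mol. Going from the gas phase to a conductor-like polarizable continuum model of acetonitrile at B3LYP-D3(BJ)/def2-SVP, in electronic energy, lowers the barrier, counted from the reactant at its lowest located minimum, by 4.7 kcal/mol.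

Where does the step lead? The path closes with a reaction energy of -6.5 kcal/mol in electronic energy between the minima at the two ends of the path at ωB97M-V/def2-TZVP//B3LYP-D3(BJ)/def2-SVP in the gas phase. Beside it stands a reaction energy of -6.3 kcal/mol in electronic energy between the minima at the two ends of the path at B3LYP-D3(BJ)/def2-SVP in the gas phase. The calculation also has a reaction energy of -2.1 kcal/mol in electronic energy between the separate, relaxed molecules of the two sides at ωB97M-V/def2-TZVP//B3LYP-D3(BJ)/def2-SVP in the gas phase. The blind forecast of -6.0 kcal/mol for the reaction energy in electronic energy between the separate, relaxed molecules of the two sides at ωB97M-V/def2-TZVP//B3LYP-D3(BJ)/def2-SVP in the gas phase lies 3.9 kcal/mol under the calculated value.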